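Take the bonds that have to change in `C[Si:7](C)(C)[N:9]1C[C@@H](C(F)(F)F)[C:8]1=[O:4]>>C[Si:7](C)(C)[O:4][C:8]1=[N:9]C[C@H]1C(F)(F)F`: Si7-O4 forms and Si7-N9 breaks. Now read the rest of the drawing with me. What is attached to what on the left? N9 is bonded to silicon, to C8 and to a methylene carbon, and C8 carries the doubly bonded O4. What has to give way on the right? In the same step N9-C8 rises to a double bond and C8-O4 drops to a single bond. The ring has four atoms on both sides of the arrow, the three methyl groups stay on silicon, and the trifluoromethyl group stays on its ring carbon.

As drawn, from left to right, this step is a 1,3-shift of a silyl group from nitrogen to oxygen.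

What, then, do you want to know? How high is the saddle point? Does that height depend on the kind of energy you quote? From which point do you start counting? And where does the step end? Let us take these in turn.

Before any number, one convention: the level is ωB97M-V/def2-TZVP//B3LYP-D3(BJ)/def2-SVP in the gas phase and the energies are given in electronic energy, unless something else is named; a barrier is counted from the reactant at its lowest located minimum. Start with the bare saddle point. The calculation gives a barrier in electronic energy above the reactant at its lowest located minimum at ωB97M-V/def2-TZVP//B3LYP-D3(BJ)/def2-SVP in the gas phase that comes to 35.8 kcal/mol.

What happens once you let the molecule vibrate? With the zero-point term you arrive at a barrier in electronic energy with zero-point energy above the reactant at its lowest located minimum at ωB97M-V/def2-TZVP//B3LYP-D3(BJ)/def2-SVP in the gas phase that comes to 35.3 kcal/mol. Next on the ladder stands a barrier in enthalpy above the reactant at its lowest located minimum at ωB97M-V/def2-TZVP//B3LYP-D3(BJ)/def2-SVP in the gas phase that comes to 34.8 kcal/mol. And free energy? The harmonic treatment yields a barrier in free energy (harmonic, 1 atm) above the reactant at its lowest located minimum at ωB97M-V/def2-TZVP//B3LYP-D3(BJ)/def2-SVP in the gas phase that comes to 36.3 kcal/mol. Next comes the treatment of the low modes, with a barrier in free energy (low modes after Grimme, 1 atm) above the reactant at its lowest located minimum at ωB97M-V/def2-TZVP//B3LYP-D3(BJ)/def2-SVP in the gas phase that comes to 36.0 kcal/mol.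

One rung of the ladder remains, and what is it? The standard state of a free energy for dissolved species is the fixed concentration at which every species is taken to be present. Quoted that way, the harmonic treatment gives a barrier in free energy (harmonic, 1 M) above the reactant at its lowest located minimum at ωB97M-V/def2-TZVP//B3LYP-D3(BJ)/def2-SVP in the gas phase that comes to 36.3 kcal/mol. The treatment of the low modes ends at a barrier in free energy (low modes after Grimme, 1 M) above the reactant at its lowest located minimum at ωB97M-V/def2-TZVP//B3LYP-D3(BJ)/def2-SVP in the gas phase that comes to 36.0 kcal/mol.

Now the zero of the count. Where else can it lie? The path itself supplies a starting point of its own, and from there you read a barrier in electronic energy above the minimum at the reactant end of the path at ωB97M-V/def2-TZVP//B3LYP-D3(BJ)/def2-SVP in the gas phase that comes to 35.6 kcal/mol.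

Where does the step lead, then? Look once more at the right-hand side: silicon is now bonded to O4, and N9 has its double bond to C8. The calculation arrives at a reaction energy of 7.3 kcal/mol in electronic energy between the minima at the two ends of the path at ωB97M-V/def2-TZVP//B3LYP-D3(BJ)/def2-SVP in the gas phase. Beside it stands a reaction energy of 11.8 kcal/mol in electronic energy between the minima at the two ends of the path at B3LYP-D3(BJ)/def2-SVP in the gas phase.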